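`c1ccc([C:5]#[N+:3][N-:7][C:6](c2cccnc2)=[CH2:8])cc1`

A phenyl ring sits on C5 and a pyridine ring sits on C6 in the reaction `c1ccc([C:5]#[N+:3][N-:7][C:6](c2cccnc2)=[CH2:8])cc1>>c1ccc([C:5]2=[N:3][N:7]=[C:6](c3cccnc3)[CH2:8]2)cc1`.

As drawn, from left to right, this step is a 1,5-electrocyclisation of an N-vinyl nitrile imine.

What is the reactant? It is an open chain of five atoms, read in the order C5, N3, N7, C6, C8. C5 carries the phenyl ring and a triple bond to N3. N3 bears a formal positive charge and a single bond to N7, and N7 bears a formal negative charge and a single bond to C6. C6 carries the pyridine ring, attached through a ring carbon that is separated from the ring nitrogen by one other carbon, and it has a double bond to C8. C8 is a methylene end with two hydrogens and no other substituent.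

Which atoms come to be joined? C5 and C8 are the two ends of the chain, and the reactant has no bond between them. Both ends belong to one molecule, so the step has one reactant and one product.

Which bonds change? C5-C8 forms. The triple bond C5-N3 becomes a double bond. N7-C6 rises to a double bond. C6-C8 drops to a single bond. No bond breaks.

What is new in the product? It has a five-membered ring of three carbons and two nitrogens, drawn with no formal charges. The phenyl and pyridine rings are substituents on that ring, and C8 is its methylene carbon, with both hydrogens kept.

Both barriers count from the reactant at its lowest located minimum, at B3LYP-D3(BJ)/def2-SVP in the gas phase, with geometries and harmonic frequencies of that level; in this class one molecule passes through the saddle point. The energy that vibrations keep at absolute zero, the zero-point energy, differs between starting point and saddle point: that difference is added. A correction of -0.6 kcal/mol leads from 16.0 kcal/mol in electronic energy to 15.4 kcal/mol with zero-point energy. 99 reactions of the class are counted: their median correction is -0.7 kcal/mol, and four of five run from -0.8 kcal/mol to -0.5 kcal/mol. What to try on a further reaction of the class: take off 0.7 kcal/mol, allow a margin of 0.2 kcal/mol; at least four cases in five stayed inside that. What the median correction gives here, 15.3 kcal/mol, misses the computed 15.4 kcal/mol by 0.1 kcal/mol: inside the margin.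

How often such an estimate holds was counted on some computed cases of the class; for further cases it may hold less often.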